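`Cl/[CH:7]=[CH:9]/[CH:4]=[CH2:6].FC[CH:5]=[O:2]`

Start with what sits on the reacting atoms. You have chlorine on C7, at one end of the four-carbon chain, and a plain methylene end at C6. In the other molecule, C5 carries a fluoromethyl group and is double-bonded to O2. Here is the step as drawn: `Cl/[CH:7]=[CH:9]/[CH:4]=[CH2:6].FC[CH:5]=[O:2]>>FC[C@H:5]1[CH2:6][CH:4]=[CH:9][C@H:7](Cl)[O:2]1`. As drawn, from left to right, this step is a hetero-Diels-Alder reaction of a diene with a heterodienophile.

What must change? Two bonds form, C6-C5 and C7-O2, and they close a six-membered ring in the product. C4-C9 rises to a double bond. C6-C4 drops to a single bond, C9-C7 drops to a single bond, and C5-O2 drops to a single bond. In the product, C7 holds both the chlorine and O2.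

At the saddle point, the reacting atoms form a ring of six atoms, and the shape is exo. Where do its structures come from? The saddle point and the minima on both sides were optimised at B3LYP-D3(BJ)/def2-SVP, and every other level you meet today is a single point on those structures.

You now have two open questions. How high is the barrier, and how far does that number differ from level to level?

Unless something else is named, barriers are counted from the separated molecules and given in electronic energy, in the gas phase, at B3LYP-D3(BJ)/def2-SVP. The calculation gives a barrier that comes to 17.4 kcal/mol above the separated molecules, in electronic energy at B3LYP-D3(BJ)/def2-SVP in the gas phase. For the overall step, you have a reaction energy of -35.2 kcal/mol between the separate, relaxed molecules of the two sides, in electronic energy at B3LYP-D3(BJ)/def2-SVP in the gas phase.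

Now take PBE0-D3(BJ)/def2-SVP. Here you find a barrier that comes to 15.4 kcal/mol above the separated molecules, in electronic energy at PBE0-D3(BJ)/def2-SVP//B3LYP-D3(BJ)/def2-SVP in the gas phase. The overall step comes with a reaction energy of -43.0 kcal/mol between the separate, relaxed molecules of the two sides, in electronic energy at PBE0-D3(BJ)/def2-SVP//B3LYP-D3(BJ)/def2-SVP in the gas phase. In electronic energy in the gas phase, the change from B3LYP-D3(BJ)/def2-SVP to PBE0-D3(BJ)/def2-SVP//B3LYP-D3(BJ)/def2-SVP lowers the barrier, counted from the separated molecules, by 2.0 kcal/mol.

What about ωB97X-D/def2-SVP? On the same structures, you get a barrier that comes to 21.2 kcal/mol above the separated molecules, in electronic energy at ωB97X-D/def2-SVP//B3LYP-D3(BJ)/def2-SVP in the gas phase. For the overall step, you read a reaction energy of -39.8 kcal/mol between the separate, relaxed molecules of the two sides, in electronic energy at ωB97X-D/def2-SVP//B3LYP-D3(BJ)/def2-SVP in the gas phase. In electronic energy in the gas phase, the change from B3LYP-D3(BJ)/def2-SVP to ωB97X-D/def2-SVP//B3LYP-D3(BJ)/def2-SVP raises the barrier, counted from the separated molecules, by 3.8 kcal/mol.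

Two levels remain, and they share one functional and differ in basis set. Begin with M06-2X/6-31G(d), which yields a barrier that comes to 19.3 kcal/mol above the separated molecules, in electronic energy at M06-2X/6-31G(d)//B3LYP-D3(BJ)/def2-SVP in the gas phase. Its overall step carries a reaction energy of -41.3 kcal/mol between the separate, relaxed molecules of the two sides, in electronic energy at M06-2X/6-31G(d)//B3LYP-D3(BJ)/def2-SVP in the gas phase. In electronic energy in the gas phase, the change from B3LYP-D3(BJ)/def2-SVP to M06-2X/6-31G(d)//B3LYP-D3(BJ)/def2-SVP raises the barrier, counted from the separated molecules, by 1.9 kcal/mol.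

And the last one, M06-2X/6-311+G(d,p)? There you have a barrier that comes to 21.3 kcal/mol above the separated molecules, in electronic energy at M06-2X/6-311+G(d,p)//B3LYP-D3(BJ)/def2-SVP in the gas phase. The overall step stands at a reaction energy of -36.9 kcal/mol between the separate, relaxed molecules of the two sides, in electronic energy at M06-2X/6-311+G(d,p)//B3LYP-D3(BJ)/def2-SVP in the gas phase. In electronic energy in the gas phase, the change from B3LYP-D3(BJ)/def2-SVP to M06-2X/6-311+G(d,p)//B3LYP-D3(BJ)/def2-SVP raises the barrier, counted from the separated molecules, by 3.9 kcal/mol.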